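What the forecaster could see were the structures, the bonds that change, the level, the medium and the question put. What it could not see was any number of the calculation.

The reaction as drawn is `C=C[N:2]=[N+:3]=[N-:6].CCC(=O)/[CH:5]=[CH:1]\C>>C=C[N:2]1[N:3]=[N:6][C@H:5](C(=O)CC)[C@@H:1]1C`. The step drawn here, read from left to right, is a 1,3-dipolar cycloaddition of an azide to an alkene. Partner A is `C=C[N:2]=[N+:3]=[N-:6]`, which bears N2, N3 and N6, and partner B is `C/[CH:1]=[CH:5]\C(=O)CC`, which bears C1 and C5.

What do the structures show? N2 carries the vinyl group, and N6 is the terminal nitrogen of the chain. C1 carries the methyl group, and C5 carries the carbonyl group. Two new bonds form, N2-C1 and N6-C5, and a five-membered ring closes through N3.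

What did the forecaster make of this? The forecaster reasoned that the ketone would make the alkene electron poor, so that the azide should donate into the empty orbital of the alkene. It expected that orbital to be concentrated on C1, the carbon remote from the carbonyl group. The forecaster mistook N6 for the more electron-rich end, which in an azide is the substituted nitrogen, N2, and noted that N6 should nonetheless reach C5, which was expected to carry the smaller coefficient. From that mistaken premise the forecaster reasoned that the preferences of the two partners would pull in opposite directions. It concluded that the two forming bonds should be fairly similar in length. It expected N2-C1 to be slightly shorter than N6-C5 because attack at C1 should drive the approach.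

The forecaster thought the vinyl group on N2 would lower the donating power of the azide and would raise the barrier. It reasoned that both forming bonds would still be long and the ring far from closed, and it expected a central transition state.

How long are the two new bonds at the transition state? The optimised structure has an N2-C1 distance of 2.10 Å at the transition state; the forecast of 2.18 Å for N2-C1 proved 0.08 Å too long, which counts as a hit. On the other side of the ring the calculation places an N6-C5 distance of 2.20 Å, and the forecast of 2.28 Å for N6-C5 proved 0.08 Å too long, which counts as a hit. N6-C5 at the transition state, 2.20 Å, is longer than N2-C1, 2.10 Å. The finished ring then carries an N2-C1 distance of 1.48 Å at the product end of the path and an N6-C5 distance of 1.50 Å.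

Does the path pause anywhere between the two ends? The path runs in one stage.

Next comes the bonding, where by bond order is meant the Wiberg bond order in the IAO basis, by charge the IAO charge, at B3LYP-D3(BJ)/def2-SVP. The two new contacts carry a bond order of 0.35 for N2-C1 at the transition state and a bond order of 0.33 for N6-C5. Within the partners the same structure has a bond order of 1.38 for N2-N3, a bond order of 2.12 for N3-N6 and a bond order of 1.45 for C1-C5.

How far along the path does that place the saddle point? N2-C1 stands at 37% of its change in bond order, and N6-C5 stands at 34% of its change in bond order. At the transition state, N2-C1 and N6-C5 are about equally far along. On average the two forming bonds stand at 35% of their change in bond order at the transition state, and the blind forecast that the transition state would be central does not hold: the transition state is early.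

What remains are the energies, and here the level is ωB97M-V/def2-TZVP//B3LYP-D3(BJ)/def2-SVP in the gas phase, energies are told in electronic energy and a barrier is measured from the complex of the two partners, save where something else is named. What does it cost to bring the two partners into this shape, and what do they return to each other there? The 20.5 kcal/mol of electronic energy to distort partner A, the 7.0 kcal/mol of electronic energy to distort partner B and the electronic interaction energy of -16.5 kcal/mol between them add up to the barrier of 11.0 kcal/mol in electronic energy above the separated molecules at B3LYP-D3(BJ)/def2-SVP in the gas phase.

Where does the path end? The step closes with a reaction energy that comes to -21.2 kcal/mol in electronic energy between the minima at the two ends of the path at ωB97M-V/def2-TZVP//B3LYP-D3(BJ)/def2-SVP in the gas phase.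

And how high is the saddle point from the complex? The calculation arrives at a barrier that comes to 22.0 kcal/mol in electronic energy above the complex of the two partners at ωB97M-V/def2-TZVP//B3LYP-D3(BJ)/def2-SVP in the gas phase; the blind forecast of 23.0 kcal/mol for the barrier in electronic energy above the complex of the two partners at ωB97M-V/def2-TZVP//B3LYP-D3(BJ)/def2-SVP in the gas phase proved 1.0 kcal/mol too high, which counts as a hit.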